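Start with what the forecaster could see, and what stayed hidden. It could see the two drawn molecules, the product, and which bonds change. It saw no number from the calculation. You are in the same position for the next few minutes, so look at the structures with me.

Partner A is `C/[CH:8]=[CH:3]\[NH2:5]`, which bears C3, N5, H5 and C8, and partner B is `[H]/[N:4]=[N:1]\O`, which bears N1 and N4. The whole step is `C/[CH:8]=[CH:3]\[NH2:5].[H]/[N:4]=[N:1]\O>>[H]/[N:5]=[CH:3]/[CH:8](C)[N:1](O)[NH2:4]`. What has to happen? H5 leaves N5, so N5-H5 breaks. H5-N4 forms, and C8-N1 forms as well. In the drawing N5-C3 rises to a double bond, C3-C8 drops to a single bond, and N1-N4 drops to a single bond. The reacting atoms form a ring of six atoms at the transition state.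

Now the forecast. The forecaster pictured a group transfer in one cyclic motion. It reasoned that C8 would be the attacking end of its molecule and that N1 would be the end that receives it. The forecaster expected the heavy-atom contact to be still rather distant at the saddle point. It thought the hydrogen shift should be easy, since both ends of the shift are nitrogen atoms. The forecaster reasoned that the methyl group on C8 would change the outcome only slightly. From a partly moved hydrogen and a partly made heavy-atom bond it expected a saddle point midway along the coordinate. For the height of the climb it expected a value between low and moderate, since it thought reactions with this polarity should go easily.

Where does the hydrogen sit in the optimised saddle point? You find H5-N4 measuring 1.12 Å at the transition state, against H5-N4 measuring 1.02 Å at the product end of the path. On this length, the blind forecast of 1.35 Å for H5-N4 at the transition state is 0.23 Å longer than the calculated value. The bond that H5 is leaving shows N5-H5 measuring 1.55 Å.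

And the carbon end? The optimised structure has C8-N1 measuring 2.37 Å. The forecast of 2.10 Å for C8-N1 is 0.27 Å shorter than the calculated value.

Lengths are one way to look; bond orders are another. A word on definitions: the charges are IAO charges and the bond orders are of Wiberg's kind, in the IAO basis, at B3LYP-D3(BJ)/def2-SVP. In these terms, H5-N4 stands at 71% of its change in bond order at the transition state, and N5-H5 stands at 73% of its change in bond order. For the heavy-atom bond, C8-N1 stands at 35% of its change in bond order. As for the sequence, along the path C8-N1 lags behind H5-N4. Over the whole set, on average the three forming and breaking bonds stand at 59% of their change in bond order at the transition state. Regarding the place of the saddle point on the coordinate, the blind forecast that the transition state would be central holds: the saddle point is central.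

How high is the climb? You need a convention for that: barriers are counted from the complex of the two partners; unless something else is named they are given in electronic energy, in the gas phase, at M06-2X/def2-TZVP//B3LYP-D3(BJ)/def2-SVP. What does it cost to bend each molecule into its shape at the saddle point? Here the electronic distortion energy of partner B at B3LYP-D3(BJ)/def2-SVP in the gas phase, 9.8 kcal/mol, is smaller than that of partner A, 66.3 kcal/mol. Set against these costs, the calculation has an electronic interaction energy of -50.1 kcal/mol between the two distorted partners at the transition state at B3LYP-D3(BJ)/def2-SVP in the gas phase. From another starting point you get a barrier in electronic energy above the separated molecules at B3LYP-D3(BJ)/def2-SVP in the gas phase that comes to 25.9 kcal/mol. The ends of the path are separated by a reaction energy of 0.4 kcal/mol in electronic energy between the minima at the two ends of the path at M06-2X/def2-TZVP//B3LYP-D3(BJ)/def2-SVP in the gas phase. The calculation finds a barrier in electronic energy above the complex of the two partners at M06-2X/def2-TZVP//B3LYP-D3(BJ)/def2-SVP in the gas phase that comes to 41.5 kcal/mol. Here the blind forecast of 15.0 kcal/mol for the barrier in electronic energy above the complex of the two partners at M06-2X/def2-TZVP//B3LYP-D3(BJ)/def2-SVP in the gas phase lies 26.5 kcal/mol under the calculated value.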